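Here are two reactions as drawn, `N[C@@H:1]([CH:12]=O)[C:11](=[O:13])[NH2:6]>>N[CH:1]=[C:11]=[O:13].O=[CH:12][NH2:6]` and `[H]/[N:4]=[C:15](\N)[CH2:7][CH2:5][CH2:10]C>>N[C:15]([NH2:4])=[CH2:7].C[CH:10]=[CH2:5]`. Which has the higher barrier, the break-up of the amino aldehyde amide into aminoketene and formamide or the break-up of the butyl amidine into a diaminoethene and propene, and does the answer stay the same from electronic energy to free energy?

I take nothing on trust, and the drawings get read atom by atom.

Start with the first reaction. Its reactant, `N[C@@H:1]([CH:12]=O)[C:11](=[O:13])[NH2:6]`, is one small chain built round the stereocentre C1. C1 carries four things: an amino group, a hydrogen, the formyl group whose carbon is C12, and the primary amide group whose carbonyl carbon is C11, with O13 doubly bonded to it and the nitrogen N6 bearing two hydrogens. Read the product side against the reactant. The amide nitrogen changes partner: C11-N6 breaks and N6-C12 forms. The formyl carbon leaves the stereocentre: C1-C12 breaks. What stays joined, C1-C11, rises to a double bond. The formyl group and N6 end up in `O=[CH:12][NH2:6]`, which is formamide, a new molecule. C1, C11 and O13 end up in `N[CH:1]=[C:11]=[O:13]`, an aminoketene with two double bonds in a row on one carbon, a group the reactant lacks. At the saddle point C1, C12, N6 and C11 make a ring of four atoms, and O13 stands outside that ring. Every hydrogen stays on the atom that held it: two on the amino nitrogen, one on C1, one on C12, two on N6, six bonds to hydrogen on either side of the arrow.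

Now the second reaction. Its reactant, `[H]/[N:4]=[C:15](\N)[CH2:7][CH2:5][CH2:10]C`, is an amidine: C15 is doubly bonded to the imine nitrogen N4, which bears one hydrogen, and singly bonded to an amino group. The remaining bond of C15 goes to a straight butyl chain, C7, then C5, then C10, then an unlabelled methyl group. H10 is one of the two hydrogens on C10. On the product side H10 has moved across: C10-H10 breaks and N4-H10 forms. The chain parts in the middle, where C5-C7 breaks. Three bonds change their order in the drawing: C10-C5 rises to a double bond, C15-C7 rises to a double bond, and C15-N4 drops to a single bond. The fragments are `C[CH:10]=[CH2:5]`, propene, and `N[C:15]([NH2:4])=[CH2:7]`, an ethene with two amino groups on one carbon; both carbon-carbon double bonds are new, and the carbon-nitrogen double bond is gone. At the saddle point N4, C15, C7, C5, C10 and H10 make up a ring of six atoms. Counting off the reactant drawing gives one hydrogen on N4, two on the amino group, two each on C7, C5 and C10, three on the methyl group: twelve bonds to hydrogen.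

Set side by side, the drawings share several features. Each starts from a single open-chain molecule that holds nitrogen, each breaks a carbon-carbon bond, each ends in two fragments, and in each one bond forms while two break. They also part company in many places. One has two carbonyl groups and a stereocentre, the other has neither; one ring of reacting atoms counts four members, the other six; what migrates is an amino nitrogen with its hydrogens in one case and a bare hydrogen in the other. On the count of molecules and on the part hydrogen plays, in the second reaction a hydrogen is among the atoms whose bonds form or break, in the first reaction none is; both start from one molecule and end as more than one.

All barriers here stand at ωB97M-V/def2-TZVP on geometries from B3LYP-D3(BJ)/def2-SVP in the gas phase; each barrier is counted from the minimum at the reactant end of the path. Temperature 298.15 K; zero-point and thermal terms from a frequency calculation at B3LYP-D3(BJ)/def2-SVP. For the first reaction, in kcal/mol: 59.9 in electronic energy, 58.8 with zero-point energy, 58.3 as an enthalpy, 60.0 as a free energy (harmonic, 1 atm), 59.6 as a free energy (low modes after Grimme, 1 M). For the second reaction, in kcal/mol: 61.2 in electronic energy, 56.8 with zero-point energy, 56.6 as an enthalpy, 57.3 as a free energy (harmonic, 1 atm), 57.0 as a free energy (low modes after Grimme, 1 M). A move of the standard state from 1 atm to 1 M changes neither free-energy barrier: one species goes in and one saddle point comes out in each reaction. Apart from the standard state, the last step moves the first reaction's barrier by about -0.5 and the second's by about -0.3 kcal/mol: the low modes' treatment after Grimme.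

Back to the ketene-forming cleavage and the propene-forming cleavage set against each other: the second reaction's barrier is the higher by 1.3 kcal/mol in electronic energy and the lower by 2.6 kcal/mol in free energy (low modes after Grimme, 1 M): the two have changed places. The amide cleavage can be held against its own kind: the first reaction's zero-point step, -1.1 kcal/mol, lies between the first and the last tenth of the 2,894 reactions from one molecule with no hydrogen among the atoms whose bonds form or break, whose changing bonds close a ring of four: median -1.9, first and last tenth -3.3 and -0.8 kcal/mol. Likewise the amidine, with H10 going from C10 to N4, has a family to stand in: among the 624 reactions from one molecule, where a hydrogen goes from carbon to nitrogen, the zero-point step has a median of -3.9 and its first and last tenth at -4.9 and -3.1 kcal/mol: the second reaction's, -4.4 kcal/mol, lies between these two tenths. For the two cleavages side by side, adding zero-point energy moves the second reaction's barrier by -4.4 and the first reaction's by -1.1 kcal/mol: the second reaction's step is the lower by 3.3 kcal/mol. Recall the bonds to hydrogen counted off the two reactant drawings: above 2,500 cm-1 the first reaction has six modes in the reactant and six at the saddle point, the second twelve and eleven; in both the first count equals the number of bonds to hydrogen atoms. With C10-H10, the bond that breaks in the amidine, in view, the calculation finds that of the two zero-point steps the modes above 2,500 cm-1 give -0.1 in the first reaction and -3.7 kcal/mol in the second, 3.6 kcal/mol apart, the lower in the second reaction; all other modes together give -1.0 in the first and -0.7 kcal/mol in the second. Other pairs of the same build have been counted too: as in 78 of 100 pairs of this kind, the reaction with a hydrogen among the atoms whose bonds form or break has the lower zero-point step. The modes above 2,500 cm-1 are the stretches of the bonds to hydrogen; in the second reaction the hydrogen whose bond breaks has no such stretch at the saddle point, and that stretch's zero-point energy comes off the barrier.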